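Which bonds change in the step `C[B:4](C)[CH2:3]/[CH:6]=[CH:5]\c1ccc(Br)cc1>>C[B:4](C)[C@@H:5](c1ccc(Br)cc1)[CH:6]=[CH2:3]`, and what barrier does it have? The boron atom B4 carries two methyl groups and the methylene carbon C3, and C3 is joined to C6, one end of the double bond between C6 and C5. The other end of that double bond, C5, carries a para-bromophenyl group and one hydrogen, and C6 carries one hydrogen. The double bond is drawn cis, with C3 and the aryl ring on the same side. The step drawn here, read from left to right, is a 1,3-borotropic shift of an allylboron compound. The reactant is a neutral dimethylboryl compound, with no formal charge on any atom, and boron has three carbon neighbours: the two methyl carbons and C3. The dimethylboryl unit is the group that moves, and its two methyl groups stay on B4 on both sides of the arrow. The bond B4-C5 forms and the bond B4-C3 breaks. The chain of C3, C6 and C5 stays connected, and the double bond changes place along it: C3-C6 rises to a double bond and C6-C5 drops to a single bond. No hydrogen changes its carbon, and the para-bromophenyl group stays on C5 with its carbon-bromine bond untouched. What is new in the product is the boron-carbon bond at C5 and a terminal vinyl group: C5 now bears boron, the aryl ring, C6 and one hydrogen, and C3 is a terminal methylene carbon. C5 is a stereocentre in the product, drawn with one configuration. Both barriers are electronic energies in the gas phase, counted from the reactant at its lowest located minimum, on geometries from B3LYP-D3(BJ)/def2-SVP. -2.9 kcal/mol: by so much this step's barrier moves from B3LYP-D3(BJ)/def2-SVP, 16.8 kcal/mol, to ωB97M-V/def2-TZVP, 13.9 kcal/mol. In its class, 47 steps computed alike, the same change comes to -1.5 kcal/mol in the median and to between -2.9 kcal/mol and -0.9 kcal/mol in eight of ten: this step lies at the lower edge of that span. The barrier at B3LYP-D3(BJ)/def2-SVP with the class's median added came within 1.4 kcal/mol of the barrier at ωB97M-V/def2-TZVP in eight of ten or more of these steps: allow for as much on a next step of the class. For this step the sum is 15.3 kcal/mol and the barrier at ωB97M-V/def2-TZVP 13.9 kcal/mol: 1.4 kcal/mol apart, within the allowance.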